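Which of the four bonds on this drawing moves first? The step reads `CC[S@:8](=O)c1c(F)c(F)c(F)c(F)c1F.FC(F)(F)[C:1](=[O:2])[O:5][OH:7]>>CC[S:8](=O)(c1c(F)c(F)c(F)c(F)c1F)=[O:7].FC(F)(F)[C:1]([OH:2])=[O:5]`. The step drawn here, read from left to right, is an oxidation of a sulfoxide to a sulfone by a peracid. The barrier is computed for the neutral sulfoxide and the neutral peracid in the gas phase, so it gives no rate, and this step alone does not show how a sulfoxide compares with its sulfide. Partner A is `CC[S@:8](=O)c1c(F)c(F)c(F)c(F)c1F`, which bears S8, and partner B is `[O:2]=[C:1]([O:5][OH:7])C(F)(F)F`, which bears C1, O2, H7, O5 and O7.

Look at what each side brings. On partner A, S8 carries an ethyl group, a pentafluorophenyl ring and one oxygen already. On partner B, C1 carries a trifluoromethyl group, the doubly bonded O2 and the singly bonded O5, and O5 is joined to O7, which holds H7. The drawing calls for two new bonds and two broken ones. S8-O7 forms and H7-O2 forms, while O7-O5 breaks and O7-H7 breaks. In the same step, C1-O2 drops to a single bond and O5-C1 rises to a double bond. That leaves three things open. Does the oxygen part from O5 before the hydrogen parts from O7? Which partner supplies the electrons? And what does it cost to bend each partner into place?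

On the route itself, the path runs in one stage. How far apart are the reacting atoms at the top? The optimised saddle point has lengths of 2.14 Å for S8-O7 and 1.76 Å for H7-O2 and 1.00 Å for O7-H7 and 1.78 Å for O7-O5 at the transition state. Back at the start of the path, the calculation has an O7-O5 distance of 1.43 Å at the reactant end of the path and an O7-H7 distance of 0.99 Å. The motion through the saddle point carries a single imaginary frequency of 315i cm-1, and in it O7-O5 makes up 53% of the stretching of the four forming and breaking bonds in the imaginary mode.

To gauge how far each bond has come, a bond order helps: by bond order is meant the Wiberg bond order in the IAO basis, by charge the IAO charge, at B3LYP-D3(BJ)/def2-SVP. O7-O5 has made 46% of its change in bond order at the transition state, and S8-O7 has made 30% of its change in bond order. Along the path O7-O5 changes before S8-O7. And the hydrogen, which has to cross from one oxygen to another? O7-H7 has made 6% of its change in bond order at the transition state, and along the path O7-O5 changes before O7-H7. Along the path O7-H7 and H7-O2 change together. On average the four forming and breaking bonds stand at 22% of their change in bond order at the transition state, and this is an early transition state.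

Turning to the electrons, partner A has given up 0.41 e of charge at the transition state, and partner B has taken up 0.41 e of charge at the transition state. On the orbital side, the gap from the HOMO of partner A to the LUMO of partner B at B3LYP-D3(BJ)/def2-SVP, 5.0 eV, is smaller than the gap from the HOMO of partner B to the LUMO of partner A at B3LYP-D3(BJ)/def2-SVP, 7.1 eV.

Bending comes next, and energies enter here. Unless something else is named, an energy here is an enthalpy at ωB97X-D/def2-TZVP on geometries from B3LYP-D3(BJ)/def2-SVP in the gas phase and a barrier is counted from the separated molecules. For the bending, the electronic distortion energy of partner A at B3LYP-D3(BJ)/def2-SVP in the gas phase, 3.3 kcal/mol, is smaller than that of partner B, 20.6 kcal/mol. Set against that stands an electronic interaction energy of -18.2 kcal/mol between the two distorted partners at the transition state at B3LYP-D3(BJ)/def2-SVP in the gas phase.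

How high is the step? The calculation gives a barrier of 17.1 kcal/mol in enthalpy above the separated molecules at ωB97X-D/def2-TZVP//B3LYP-D3(BJ)/def2-SVP in the gas phase. Where does it end? The step closes with a reaction energy of -71.0 kcal/mol in enthalpy between the separate, relaxed molecules of the two sides at ωB97X-D/def2-TZVP//B3LYP-D3(BJ)/def2-SVP in the gas phase.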